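`Brc1ccc([C@@H:1]2[CH:3]=[CH:2][S:9]2)cc1>>Brc1ccc(/[CH:1]=[CH:3]/[CH:2]=[S:9])cc1`

`C[C@@H:1]1[CH:3]=[CH:2][S:9]1>>C/[CH:1]=[CH:3]/[CH:2]=[S:9]`

One class holds both reactions shown: taken from left to right as drawn, either one is a four-electron ring opening of a 2H-thiete.

The 4-bromophenyl member and the methyl member share a four-membered ring of three carbon atoms and one sulfur atom on the left-hand side, and an open chain ending in a carbon-sulfur double bond on the right-hand side. In the ring, S9 is bonded to C1 and to C2, C1 is bonded to C3, and C2 and C3 share the double bond. C1 is a stereocentre bearing one hydrogen and the varied group. On the right-hand side, the chain runs from C1 through C3 and C2 to S9. In both members S9-C1 breaks, which opens the ring. C1-C3 rises to a double bond, drawn trans, S9-C2 rises to a double bond, and C2-C3 drops to a single bond. The stereocentre at C1 is gone. The one group that differs stands directly on C1 on both sides, and C1 is an atom whose bonds change. In the 4-bromophenyl member this group is a benzene ring joined to C1, and its bromine sits further off, on the ring carbon opposite that junction. In the methyl member it is a methyl group.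

Either member's reaction energy is a difference between the reactant and the product, each at its lowest located minimum: right-hand side less left-hand side; the structures of reactants and products were optimised once, at B3LYP-D3(BJ)/def2-SVP, and their harmonic frequencies come from that level too; neither the level nor the medium changes: each number is a reaction energy at B3LYP-D3(BJ)/def2-SVP in the gas phase; which member has the lower, that is the more negative, reaction energy is said only for differences above 1.0 kcal/mol; free energy is meant at 298.15 K, with each molecule as an ideal gas at 1 atm. The 4-bromophenyl member has a reaction energy of -14.5 kcal/mol in electronic energy, the methyl member one of -11.0 kcal/mol; the difference comes to 3.5 kcal/mol, and the lower value belongs to the 4-bromophenyl member. Taken in free energy, the reaction energy is -14.9 kcal/mol in the 4-bromophenyl member's case and -12.2 kcal/mol in the methyl member's: the 4-bromophenyl member is lower in reaction energy by 2.7 kcal/mol. Run the methyl member's reaction forwards and the 4-bromophenyl member's backwards, on paper: the energy of that exchange is the methyl member's reaction energy less the 4-bromophenyl member's. The shifts from electronic energy to free energy are -0.4 kcal/mol (the 4-bromophenyl member) and -1.2 kcal/mol (the methyl member); the difference between the two changes by 0.8 kcal/mol, from +3.5 kcal/mol to +2.7 kcal/mol. Within the class (35 counted pairs from 31 reactions), signs aside, the median is 0.4 kcal/mol for a reaction energy's shift and 0.3 kcal/mol for a difference's change, and 0.7 kcal/mol bounds the change in eight pairs out of ten; a lower member can be named in electronic energy in 26 pairs: in free energy the same member is lower in 26, the other in none, and the call is too close in none; this pair is part of that count. Looking ahead to the next pair of this class, no correction is applied: the difference in electronic energy is taken over in free energy, and eight times out of ten that misses by 0.7 kcal/mol or less; the ranking is kept in 26 of 26 ranked pairs; the 0.3 kcal/mol of a difference compares with 0.4 kcal/mol for a reaction energy on its own: larger, though not double; whether the harmonic treatment is right in itself, these counts do not say. Carried over unchanged, this pair's difference would be off by 0.8 kcal/mol, outside the 0.7 kcal/mol allowed; in electronic energy as in free energy, the lower reaction energy belongs to the 4-bromophenyl member.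

How often such an estimate holds was counted on some computed cases of the class; for further cases it may hold less often.

B3LYP-D3(BJ)/def2-SVP puts the electronic reaction energies too low: on the same geometries ωB97M-V/def2-TZVP gives -6.7 kcal/mol for the 4-bromophenyl member and -5.1 kcal/mol for the methyl member. In free energy, by the same corrections as above, they become -7.1 kcal/mol for the 4-bromophenyl member and -6.3 kcal/mol for the methyl member, so there the two reaction energies are too close to rank.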